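Here is the step, `COC(=O)[c:5]1[n:7][cH:11][cH:3][n:10][n:4]1.C[C:2]([N+](=O)[O-])=[CH2:6]>>COC(=O)[C@:5]12[N:7]=[CH:11][C@H:3]([N:10]=[N:4]1)[C@@:2](C)([N+](=O)[O-])[CH2:6]2`, and you have two bonds to make, C5-C6 and C3-C2, with none to break outright. As drawn, from left to right, this step is a Diels-Alder reaction of an azine with an alkene. What are the two molecules on the left? One is a six-membered ring of three nitrogens and three carbons. Its nitrogens are N4, N7 and N10, with N4 bonded to N10. The other is an alkene, with C2 joined to C6 by a double bond. What sits at the four carbons that take up the new bonds? C5 carries a methyl ester and lies between N4 and N7. C3 bears one hydrogen and lies between N10 and C11. C2 carries a methyl group and a nitro group, and C6 is a methylene end. What is lost on the alkene side? C6-C2 drops to a single bond. And inside the ring? C5-N4, C5-N7, N10-C3 and C11-C3 each drop to a single bond, while N4-N10 and N7-C11 each rise to a double bond. What have you built on the right? The product is one molecule, a bicycle with C5 and C3 as its bridgeheads, linked through N4 and N10, through N7 and C11, and through C6 and C2. You will see that it is drawn with defined stereocentres at C5, C3 and C2. The energies are electronic, in the gas phase; by reaction energy is meant the difference between the separate, relaxed molecules of the two sides; only the level of the energy changes: the geometries are those of B3LYP-D3(BJ)/def2-SVP. This step's reaction energy is -18.3 kcal/mol at M06-2X/def2-TZVP and -22.2 kcal/mol at ωB97M-V/def2-TZVP: a shift of -3.9 kcal/mol. Among the 586 steps counted for this class, the median shift is -3.1 kcal/mol, with eight of ten between -3.7 kcal/mol and -2.6 kcal/mol; among those counted, this step lies under that span. As to a further step of the class, take 3.1 kcal/mol off the value at M06-2X/def2-TZVP, and the result estimates its reaction energy at ωB97M-V/def2-TZVP, allowing 0.6 kcal/mol, that span's farthest reach from its median; the margin tells how well the one level can stand in for the other in this class, not how accurate either is. On this step: -18.3 kcal/mol less 3.1 kcal/mol gives -21.4 kcal/mol; the value computed at ωB97M-V/def2-TZVP is -22.2 kcal/mol; 0.8 kcal/mol apart, outside the margin.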